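`[CH:6]#[N+:3][NH-:7].C[C:8]#[C:9]CO`

Which bonds change in the step below, between which atoms, and how large is its barrier?

The ring of atoms in which the bonds change has five members at the saddle point, C6, N3, N7, C8 and C9, and the reaction as drawn is `[CH:6]#[N+:3][NH-:7].C[C:8]#[C:9]CO>>C[c:8]1[nH:7][n:3][cH:6][c:9]1CO`. The step drawn here, read from left to right, is a 1,3-dipolar cycloaddition of a nitrile imine to an alkyne.

One reactant, `[CH:6]#[N+:3][NH-:7]`, is a chain of three heavy atoms. C6 is the terminal carbon and bears one hydrogen. A triple bond joins it to N3, the central nitrogen, which carries the formal positive charge and bears no hydrogen. A single bond joins N3 to N7, the terminal nitrogen, which bears one hydrogen and the formal negative charge. The other reactant, `C[C:8]#[C:9]CO`, is an internal alkyne. Its triple bond is C9-C8; C8 bears a methyl group, C9 bears a hydroxymethyl group, and neither carbon bears a hydrogen.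

Two bonds form, and each joins an end of the chain to a carbon of the alkyne. C6-C9 forms between the carbon end of the chain and the alkyne carbon with the hydroxymethyl group. N7-C8 forms between the nitrogen end of the chain and the alkyne carbon with the methyl group. No bond breaks as drawn. In a drawing of the product with alternating bonds, C6-N3 goes from triple to double, and C9-C8 goes from triple to double as well.

The product, `C[c:8]1[nH:7][n:3][cH:6][c:9]1CO`, is a pyrazole, a five-membered ring closed by the two new bonds and free of formal charges. In it C6 and N7 each bear one hydrogen, N3 bears none, C8 holds the methyl group and C9 holds the hydroxymethyl group.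

Counted from the separated molecules; in this class two molecules meet at the saddle point; all at B3LYP-D3(BJ)/def2-SVP in the gas phase, the geometries and harmonic frequencies too. Zero-point energy is what a molecule's vibrations keep at absolute zero; a barrier takes in its change from starting point to saddle point. 7.0 kcal/mol in electronic energy, 8.2 kcal/mol with zero-point energy: a correction of +1.2 kcal/mol. 108 reactions counted for the class: a median correction of +0.8 kcal/mol, four in five between +0.5 kcal/mol and +1.1 kcal/mol. For a further reaction of the class: its electronic barrier plus 0.8 kcal/mol, margin 0.3 kcal/mol: enough in at least four of five counted reactions. Here: 7.0 kcal/mol plus 0.8 kcal/mol makes 7.8 kcal/mol, against 8.2 kcal/mol computed: 0.4 kcal/mol apart, outside the margin.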